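`C[NH:2][CH:9](C)[CH:3](N)[N:1]=[CH2:6]`

N2 carries a methyl group and the hydrogen H2. C9, next to it, carries a methyl group, and C3 carries an amino group. N1 is doubly bonded to the methylene end C6. The reaction as drawn is `C[NH:2][CH:9](C)[CH:3](N)[N:1]=[CH2:6]>>C/[N:2]=[CH:9]\C.N/[CH:3]=[N:1]\[CH3:6]`.

One molecule gives two. C6-H2 forms, while H2-N2 and C3-C9 break. C9-N2 rises to a double bond, C3-N1 rises to a double bond, and C6-N1 drops to a single bond. At the transition state the atoms H2, N2, C9, C3, N1 and C6 form a ring of six atoms.

What might one expect from these structures? The forecaster reasoned that the N-H bond at N2 was the polarised, softer bond and that C6 was an electron-poor acceptor. It expected the change at H2-N2 to lead and the change at C3-C9 to lag. The path should run in one stage, through one transition state. That transition state should be central, with both changes underway and C3-C9 only partly broken. The forecaster reasoned that breaking a strong sigma bond would cost energy and that the amino group on C3 should lower that cost.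

Now the path itself, from the reactant end. What follows is electronic energy at B3LYP-D3(BJ)/def2-SVP in the gas phase wherever nothing else is named, with each barrier counted from the minimum at the reactant end of the path. By bond order is meant the Wiberg bond order in the IAO basis, by charge the IAO charge. The bonds to watch are C6-H2, H2-N2 and C3-C9. 25% into the stretch of the path in which the bonds change, the electronic energy at B3LYP-D3(BJ)/def2-SVP in the gas phase stands at 24.5 kcal/mol above the minimum at the reactant end of the path; C6-H2 is 2.13 Å long (bond order 0.03), H2-N2 is 1.02 Å long (0.87), C3-C9 is 2.04 Å long (0.60).

Where does the transition state lie? The transition state lies at 66% of the stretch of the path in which the bonds change. The blind forecast that the transition state would be central holds: judged by how far the bond changes have come, the transition state is central.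

How high does it stand? The calculation gives a barrier in electronic energy above the minimum at the reactant end of the path at B3LYP-D3(BJ)/def2-SVP in the gas phase that comes to 35.2 kcal/mol. Beside it stands a barrier in electronic energy above the minimum at the reactant end of the path at ωB97M-V/def2-TZVP//B3LYP-D3(BJ)/def2-SVP in the gas phase that comes to 45.4 kcal/mol. The blind forecast of 37.0 kcal/mol for the barrier in electronic energy above the minimum at the reactant end of the path at B3LYP-D3(BJ)/def2-SVP in the gas phase was 1.8 kcal/mol too high, which counts as a hit.

Do the bonds change together or one after the other? The blind forecast that H2-N2 would change before C3-C9 along the path does not hold: along the path C3-C9 changes before H2-N2. The midpoints of the changes come next. C3-C9 reaches half of its change at 39% of the stretch of the path in which the bonds change, and H2-N2 reaches half of its change at 71% of that stretch. Along the path C6-H2 lags behind C3-C9.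

How many stages does the path have? The blind forecast that the path would run in one stage holds: the path has a single stage.

Now C6-H2, H2-N2 and C3-C9 once more. 98% into the stretch of the path in which the bonds change, the electronic energy at B3LYP-D3(BJ)/def2-SVP in the gas phase stands at 13.4 kcal/mol above the minimum at the reactant end of the path; C6-H2 is 1.11 Å long (bond order 0.86), H2-N2 is 1.81 Å long (0.07), C3-C9 is 2.67 Å long (0.03).

The point at 98% of that stretch is not the path's end: its energy stands 10.9 kcal/mol above the minimum at the product end of the path. Last comes a reaction energy in electronic energy between the minima at the two ends of the path at B3LYP-D3(BJ)/def2-SVP in the gas phase that comes to 2.5 kcal/mol.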